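`C/[N:3]=[N+:4](\C)[N-:8]C.FC[C:6]#[CH:5]>>C[N:3]1[N:4](C)[N:8](C)[C:6](CF)=[CH:5]1`

`COC(=O)[N-:8]/[N+:4](C)=[N:3]/C.FC[C:6]#[CH:5]>>COC(=O)[N:8]1[N:4](C)[N:3](C)[CH:5]=[C:6]1CF`

As drawn, from left to right, either reaction is a 1,3-dipolar cycloaddition of an azimine to an alkyne.

The methyl member and the methoxycarbonyl member share one alkyne and one azimine chain. In each, three nitrogens run in a row, N3, N4 and N8; as drawn, N3 is joined to N4 by a double bond, N4 carries the positive formal charge and N8 the negative one, and N3 and N4 each bear a methyl group. The alkyne has a terminal C5, which bears hydrogen, triple-bonded to C6, which bears a fluoromethyl group. In both reactions two bonds form, N3-C5 and N8-C6, and the two ends of the azimine close onto the two alkyne carbons. N3-N4 drops to a single bond, and C5-C6 drops to a double bond. The one group that differs stands on N8, an atom that receives a new bond: a methyl group in the methyl member, and a methoxycarbonyl group, joined through its carbonyl carbon, in the methoxycarbonyl member. Each product is a neutral five-membered ring of N3, N4, N8, C6 and C5, with methyl groups on N3 and N4, the fluoromethyl group on C6 next to N8, and hydrogen on C5.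

Every barrier below is computed at B3LYP-D3(BJ)/def2-SVP in the gas phase; both kinds of energy are computed on one set of geometries, optimised at B3LYP-D3(BJ)/def2-SVP, with the harmonic frequencies from there; gaps of 1.0 kcal/mol or less are left uncalled; the zero of both barriers is the separated molecules; the free energies are for 298.15 K, each molecule taken as an ideal gas at 1 atm; the free energy, unlike the electronic energy, counts that two separate molecules give up free motion to reach one saddle point.

In electronic energy the calculation gives 19.2 kcal/mol for the methyl member and 4.1 kcal/mol for the methoxycarbonyl member, a gap of 15.1 kcal/mol with the methoxycarbonyl member as the lower.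

The methyl member's barrier stands at 32.3 kcal/mol and the methoxycarbonyl member's at 18.3 kcal/mol in free energy: the two lie 14.0 kcal/mol apart, and the methoxycarbonyl member has the lower barrier.

From electronic energy to free energy the methyl member's barrier moves by +13.1 kcal/mol and the methoxycarbonyl member's by +14.2 kcal/mol; taken as the methoxycarbonyl member's barrier less the methyl member's, the gap is -15.1 kcal/mol in electronic energy and -14.0 kcal/mol in free energy, a move of 1.1 kcal/mol.

Across 532 counted pairs of 359 reactions in this class, 13.1 kcal/mol is the median size of a barrier's move and 0.5 kcal/mol that of a gap's; eight of ten gaps move by 1.0 kcal/mol or less; 355 of the pairs have a gap that is called in electronic energy: in free energy the order is kept in 315 of these, turned round in 1 and too close to call in 39; the count takes in this pair too.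

Turning to a further pair of the class, take the gap in electronic energy as the estimate of the gap in free energy, usually to within 1.0 kcal/mol; against a gap's 0.5 kcal/mol, a barrier's own median move is 13.1 kcal/mol: twice as much or more; the 1.0 kcal/mol comes from the spread of the gaps' moves and says nothing of the error of the harmonic treatment.

The gap of this pair moves by 1.1 kcal/mol, which lies beyond the 1.0 kcal/mol that covers eight cases of ten; the order of the two holds, with the methoxycarbonyl member the lower in electronic energy as in free energy.

How often such an estimate holds was counted on some computed cases of the class; for further cases it may hold less often.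

Outside that comparison, on the same geometries, the more reliable ωB97M-V/def2-TZVP gives electronic barriers of 23.9 kcal/mol for the methyl member and 11.1 kcal/mol for the methoxycarbonyl member.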